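The bonds to be made and broken are read from the labelled atoms of `O=C(c1cccc([C:1]#[N+:8][S-:6])c1)C(F)(F)F.Br[C:9]#[CH:2]>>O=C(c1cccc(-[c:1]2[n:8][s:6][c:9](Br)[cH:2]2)c1)C(F)(F)F`. As drawn, from left to right, this step is a 1,3-dipolar cycloaddition of a nitrile sulfide to an alkyne. Two bonds form, C1-C2 and S6-C9. Nothing drawn on the left breaks apart: C1-N8 and C2-C9, both triple bonds in the reactants, remain as connections between the same atoms and appear on the right as ring bonds. The nitrile sulfide `O=C(c1cccc([C:1]#[N+:8][S-:6])c1)C(F)(F)F` holds the three-atom chain of C1, N8 and S6. C1 is bonded to a benzene ring and triply bonded to N8. N8 carries the formal positive charge, and S6, the end of the chain, carries the formal negative charge and has no further substituent. Meta to C1 on the benzene ring stands a trifluoroacetyl group, a ketone carbonyl bonded to a trifluoromethyl group, and none of the bonds that change lies within it. The alkyne `Br[C:9]#[CH:2]` has two different ends: C9 bears a bromine atom, and C2 bears a hydrogen atom. As drawn, the aryl-bearing C1 pairs with the hydrogen-bearing C2, and the sulfur end S6 pairs with the bromine-bearing C9. The product `O=C(c1cccc(-[c:1]2[cH:2][c:9](Br)[s:6][n:8]2)c1)C(F)(F)F` contains one new five-membered ring, an isothiazole, closed by the new bonds C1-C2 and S6-C9. In that ring C1 bears the aryl group, C2 its hydrogen atom, and C9 its bromine atom next to S6. Counted from the separated molecules: electronic energies, gas phase, geometries from B3LYP-D3(BJ)/def2-SVP throughout. 14.5 kcal/mol at B3LYP/def2-SVP, 7.4 kcal/mol at B3LYP-D3(BJ)/def2-SVP: this step's barrier moves by -7.1 kcal/mol between the two. Of its class 298 steps are computed alike: for them that move has a median of -8.1 kcal/mol, and eight of ten lie between -10.0 kcal/mol and -6.1 kcal/mol: this step lies inside that span. Add the class's median to a barrier at B3LYP/def2-SVP: in eight of ten or more of these steps the sum lay within 2.0 kcal/mol of the barrier at B3LYP-D3(BJ)/def2-SVP; on a next step of the class allow for as much. For this step the sum is 6.4 kcal/mol and the barrier at B3LYP-D3(BJ)/def2-SVP 7.4 kcal/mol: 1.0 kcal/mol apart, within the allowance.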